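`C[C:9]#[N+:4][S-:2].CC(C)(C)[C:7]#[CH:1]>>CC(C)(C)[c:7]1[c:9](C)[n:4][s:2][cH:1]1`

`Fc1cccc([C:9]#[N+:4][S-:2])c1.CC(C)(C)[C:7]#[CH:1]>>CC(C)(C)[c:7]1[c:9](-c2cccc(F)c2)[n:4][s:2][cH:1]1`

Each of the two reactions drawn here, read from left to right, is a 1,3-dipolar cycloaddition of a nitrile sulfide to an alkyne.

The single change between the two structures is the group on C9: a methyl group in the methyl member, a 3-fluorophenyl group in the 3-fluorophenyl member. In each nitrile sulfide, as drawn, C9 is triple-bonded to N4, N4 bears a formal positive charge and is bonded to S2, and S2 bears a formal negative charge. The partner in both reactions is the same terminal alkyne: C7 carries a tert-butyl group and is triple-bonded to C1, and C1 carries a hydrogen. In both reactions two bonds form, C9-C7 and S2-C1, and no bond breaks. C9-N4 and C7-C1, each drawn triple in the reactants, remain in the product as bonds of the new ring. The varied group therefore sits directly on a reacting atom, C9, which gains a bond to C7. In the 3-fluorophenyl member, a ring carbon of the group is bonded to C9, and the fluorine stands meta to that attachment. Each product is an isothiazole, a five-membered ring of S2, N4, C9, C7 and C1. In this ring, C7 keeps the tert-butyl group, C1 keeps its hydrogen, and C9 keeps the methyl group in the methyl member or the 3-fluorophenyl group in the 3-fluorophenyl member.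

No structure is optimised anew for either level: the geometries are those of B3LYP-D3(BJ)/def2-SVP; every barrier below is an electronic energy in the gas phase; the two barriers have the same kind of zero: the separated molecules; at 1.0 kcal/mol or less a gap counts as too close to call.

The methyl member's barrier stands at 20.1 kcal/mol and the 3-fluorophenyl member's at 22.2 kcal/mol at B3LYP/def2-SVP; the gap is 2.1 kcal/mol, and the lower barrier is the methyl member's.

At B3LYP-D3(BJ)/def2-SVP one finds a barrier of 12.2 kcal/mol for the methyl member and of 12.2 kcal/mol for the 3-fluorophenyl member: the two are the same to the tenth, too close to call.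

From B3LYP/def2-SVP to B3LYP-D3(BJ)/def2-SVP the methyl member's barrier moves by -7.9 kcal/mol and the 3-fluorophenyl member's by -10.0 kcal/mol; with its sign, as the 3-fluorophenyl member's barrier less the methyl member's, the gap reads +2.1 kcal/mol and then 0.0 kcal/mol: a move of 2.1 kcal/mol.

Among 312 counted pairs that 247 reactions of the class form, a single barrier moves by a median of 7.7 kcal/mol, the gap of a pair by a median of 0.3 kcal/mol, signs left aside; eight of ten gaps stay within 0.8 kcal/mol; 111 of the pairs have a gap that is called at B3LYP/def2-SVP: at B3LYP-D3(BJ)/def2-SVP the order is kept in 79 of these, turned round in 5 and too close to call in 27; the count takes in this pair too.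

For a further pair of this class, the gap at B3LYP-D3(BJ)/def2-SVP is estimated as the gap at B3LYP/def2-SVP, plus or minus 0.8 kcal/mol in eight cases of ten; a barrier by itself moves by 7.7 kcal/mol in the median, at least twice as far as a gap (0.3 kcal/mol); these numbers leave aside how near either level comes to the truth.

This pair's gap moves by 2.1 kcal/mol, beyond the allowance of 0.8 kcal/mol; the order of the two is called at B3LYP/def2-SVP and too close to call at B3LYP-D3(BJ)/def2-SVP.

How often such an estimate holds was counted on some computed cases of the class; for further cases it may hold less often.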